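What does it cost this aryl radical to close its ring? Let us put the step on the board: `C1C(=O)C(c2[nH]c3ccccc3n2)=C(N)N1c1[c:2]c(OC[CH:1]=[CH2:4])c(cc1)C>>[c:2]12c(OC[C@@H:1]1[CH2:4])c(C)ccc2N1CC(=O)C(=C1N)c1[nH]c2c(cccc2)n1`. In kind, the step is an attack of an aryl radical on an allyl group that makes a five-membered ring.

We read the left side slowly. C2 is the ring carbon with the open valence. One neighbour of C2 bears the oxygen of the allyl ether. The other neighbour bears the nitrogen of a second five-membered ring, and that ring carries a ketone, an amino group and a benzimidazole. A methyl group sits on the ring carbon next to the oxygen-bearing carbon. The oxygen is joined through a methylene group to C1, and C1 is double-bonded to the terminal carbon C4.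

On the right, C1-C2 forms and C4-C1 falls to a single bond. In the product C4 is a methylene radical outside the new ring, and C1 is a stereocentre.

Two questions stand on the board. How far apart are C1 and C2 at the saddle point? And what does the double bond look like there?

We take the allyl group on the left as our reference: it has C4-C1 measuring 1.33 Å in the path's first minimum. The optimised transition state has C1-C2 of length 2.40 Å in the transition state and C4-C1 at 1.34 Å in the transition state. For the two single bonds on the right we find C1-C2 measuring 1.52 Å in the path's last minimum and C4-C1 at 1.48 Å at the product end of the path.

Now for the cost. For the energies, the measure is gas-phase free energy (298 K and 1 atm, low modes treated after Grimme), from the minimum on the reactant side. The coordinates and energies stem from OrbMol v2 (a neural network potential). This ring closure has a 3.8 kcal/mol barrier. One initial conformer lies behind the barrier.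

And where does the step come to rest? It carries a reaction energy of -32.9 kcal/mol between the path's two minima. The potential imitates ωB97M-V with def2-TZVPD.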